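Start with what sits where in `CC(C)[C:1]1=[CH:4][CH:7]=[CH:3][C@@:5]1(C)[CH:6]=O`. The ring has five carbons. C5 is the saturated one and carries a methyl group and a formyl group, whose carbon is C6. Next door, C1 carries an isopropyl group and is one end of the diene, which runs C1, C4, C7, C3.

As drawn, the step is `CC(C)[C:1]1=[CH:4][CH:7]=[CH:3][C@@:5]1(C)[CH:6]=O>>CC(C)[C@:1]1([CH:6]=O)[CH:4]=[CH:7][CH:3]=[C:5]1C`. As drawn, from left to right, this step is a [1,5]-sigmatropic shift of an acyl group around a cyclopentadiene ring. C6-C5 breaks and C6-C1 forms. The formyl group thus moves to the neighbouring ring carbon, and C1 becomes the saturated carbon, holding both the formyl and the isopropyl groups. C5 keeps its methyl group and joins the double bonds. C5-C3 rises to a double bond, C4-C7 rises to a double bond, C1-C4 drops to a single bond and C7-C3 drops to a single bond.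

What would a chemist make of that from the drawing alone? The forecaster reasoned that the trigonal formyl carbon could interact with the diene through its pi system as it moves. That contact should ease the shift. A carbon-carbon bond would still have to be partly broken at the transition state, so the forecaster expected a genuine activation energy. For the two isomers, the forecaster reasoned that the isopropyl group would suffer next to the formyl group on a quaternary carbon. It also thought that the reactant would benefit from having the isopropyl group on a double bond. It expected the product to lie above the reactant.

Now to the calculation. Unless something else is named, barriers are counted from the reactant at its lowest located minimum and given in electronic energy, in the gas phase, at ωB97M-V/def2-TZVP//B3LYP-D3(BJ)/def2-SVP. How high is the climb? The step has to clear a barrier of 13.4 kcal/mol at ωB97M-V/def2-TZVP//B3LYP-D3(BJ)/def2-SVP in the gas phase, in electronic energy, above the reactant at its lowest located minimum. The blind forecast of 25.0 kcal/mol for the barrier in electronic energy above the reactant at its lowest located minimum at ωB97M-V/def2-TZVP//B3LYP-D3(BJ)/def2-SVP in the gas phase was 11.6 kcal/mol too high.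

What is the barrier counted from? The path has its own end point on the reactant side, and that zero gives a barrier of 13.0 kcal/mol at ωB97M-V/def2-TZVP//B3LYP-D3(BJ)/def2-SVP in the gas phase, in electronic energy, above the minimum at the reactant end of the path.

The next thing a careful reader checks is the method. Level after level on the same structures (the saddle point and the minima on both sides, from B3LYP-D3(BJ)/def2-SVP), the barrier in electronic energy above the reactant at its lowest located minimum in the gas phase reads 12.9 kcal/mol at B3LYP-D3(BJ)/def2-SVP, 12.8 kcal/mol at B3LYP-D3(BJ)/def2-TZVP, 12.3 kcal/mol at M06-2X/def2-TZVP, 10.1 kcal/mol at PBE0-D3(BJ)/def2-TZVP and 13.4 kcal/mol at ωB97M-V/def2-TZVP. Each of these can be set against the level that supplied the geometries. From B3LYP-D3(BJ)/def2-SVP to B3LYP-D3(BJ)/def2-TZVP//B3LYP-D3(BJ)/def2-SVP the barrier, counted from the reactant at its lowest located minimum, moves by 0.1 kcal/mol: the two values count as about the same; both barriers are in electronic energy in the gas phase. Next, from B3LYP-D3(BJ)/def2-SVP to M06-2X/def2-TZVP//B3LYP-D3(BJ)/def2-SVP the barrier, counted from the reactant at its lowest located minimum, moves by 0.6 kcal/mol: the two values count as about the same; both barriers are in electronic energy in the gas phase. And from B3LYP-D3(BJ)/def2-SVP to PBE0-D3(BJ)/def2-TZVP//B3LYP-D3(BJ)/def2-SVP the barrier, counted from the reactant at its lowest located minimum, falls by 2.8 kcal/mol; both barriers are in electronic energy in the gas phase.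

Where does the step lead? It ends with a reaction energy of -0.5 kcal/mol at ωB97M-V/def2-TZVP//B3LYP-D3(BJ)/def2-SVP in the gas phase, in electronic energy, between the reactant and the product, each at its lowest located minimum. The path gives a reaction energy of -1.0 kcal/mol at ωB97M-V/def2-TZVP//B3LYP-D3(BJ)/def2-SVP in the gas phase, in electronic energy, between the minima at the two ends of the path. The path also shows a reaction energy of -1.1 kcal/mol at B3LYP-D3(BJ)/def2-SVP in the gas phase, in electronic energy, between the minima at the two ends of the path. As for the balance between the isomers, the blind forecast of 2.0 kcal/mol for the reaction energy in electronic energy between the reactant and the product, each at its lowest located minimum at ωB97M-V/def2-TZVP//B3LYP-D3(BJ)/def2-SVP in the gas phase was 2.5 kcal/mol too high.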